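Let us take this slowly and put the step on the board: `CN(C(=O)c1c(noc1CC)-c1ccccc1)[c:7]1[cH:8][cH:5]c(Cl)cc1.[CH3:4]>>c1(CC)onc(-c2ccccc2)c1C(N(C)[C:7]1[C@@H:8]([CH3:4])[CH:5]C(Cl)=CC=1)=O`. The forecaster pictured a methyl radical attacking an unactivated ring at C8, ortho to the amide nitrogen on C7. As drawn, the step is an attack of a small carbon radical on a ring carbon of a six-membered aromatic ring. The forecaster reasoned that C8 would become tetrahedral, and it pictured the unpaired electron spread over C5, C7 and the ring carbon para to C8.

Now the barrier. The forecaster reasoned that the barrier would come mainly from beginning to disrupt the aromatic system. It judged that a methyl radical would be neither strongly nucleophilic nor strongly electrophilic, and it reasoned that plain benzene would serve as the baseline. The forecaster expected the substituents to change this only slightly. Spin on C7 could gain some help from the amide nitrogen. The forecaster argued that the carbonyl group would tie up that nitrogen's lone pair, and it assumed that the amide would twist out of the ring plane. A small methyl radical should feel the ortho position only slightly. The chlorine should have a minor effect, and dispersion attraction might lower the transition state a little. The forecaster concluded that the barrier would lie slightly below that of benzene.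

The length of the forming bond came from a second line of thought. The forecaster reasoned that a strong new carbon-carbon bond should outweigh the lost aromatic system, so the step should be exothermic. An exothermic step should have an early transition state, and the forecaster expected C8-C4 to remain long there.

Time for the calculation. Gas-phase electronic energy is meant, counted from the isolated molecules. Behind both geometries and energies stands OrbMol v2 (a neural network potential).

How high is the climb? In the calculation the step has a barrier of 8.8 kcal/mol, and the blind guess of 7.5 kcal/mol for the barrier came out 1.3 kcal/mol too low. Next to that we write a -16.4 kcal/mol reaction energy, between the isolated, relaxed molecules of the two sides. A single initial conformer stands behind the barrier.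

Now we read the two sides against each other. The methyl carbon C4 sits on C8 in the product, and C8 is the ring carbon next to C7, which carries the amide nitrogen. On the board, C8-C4 forms, while C7-C8 and C8-C5 each drop to a single bond.

What does the ring do? For the bond between the two ring carbons nearest the amide, the computed structures have C7-C8 of length 1.39 Å at the start of the path, C7-C8 at 1.42 Å in the transition state and C7-C8 at 1.51 Å at the product end. On the other side of the attacked carbon we find C8-C5 of length 1.38 Å at the reactant end of the path, C8-C5 at 1.41 Å at the transition state and C8-C5 at 1.50 Å at the product end of the path.

That leaves the new bond itself. We write down C8-C4 at 1.55 Å at the path's product end. Beside it goes C8-C4 at 2.20 Å in the transition structure, and the forecast of 2.28 Å for C8-C4 ended up 0.08 Å too long. The potential approximates ωB97M-V/def2-TZVPD. A correction fitted to DFT on similar steps raised the energy of the separated reactants by four tenths of a kcal/mol.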